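The bonds to make in `C[N-:9][N+:6]#[C:3]C1CCCC1.COC(=O)[C:1]#[N:4]>>COC(=O)[c:1]1[n:9](C)[n:6][c:3](C2CCCC2)[n:4]1` are C3-N4 and N9-C1. No bond is drawn as broken. C3-N6 and N4-C1 stand as triple bonds on the left and as ring bonds on the right. The product `COC(=O)c1nc(C2CCCC2)nn1C` carries a five-membered ring with three nitrogen atoms. The methyl group sits on one ring nitrogen, and the ester group and the cyclopentyl group sit on the two ring carbons. The step drawn here, read from left to right, is a 1,3-dipolar cycloaddition of a nitrile imine to a cyano group.

How high is the pass between the two partners and this ring? One saddle point can be quoted as several numbers, and each number needs its convention. Energies are given in electronic energy at ωB97M-V/def2-TZVP//B3LYP-D3(BJ)/def2-SVP in the gas phase and a barrier is counted from the complex of the two partners, unless something else is named. On that footing, the step carries a barrier of 8.9 kcal/mol in electronic energy above the complex of the two partners at ωB97M-V/def2-TZVP//B3LYP-D3(BJ)/def2-SVP in the gas phase. What happens to this number when the kind of energy changes, and what happens when the level changes?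

Take the kind of energy, and begin with the vibrations of the nuclei at rest. What does zero-point energy make of this saddle point? The calculation arrives at a barrier of 8.7 kcal/mol in electronic energy with zero-point energy above the complex of the two partners at ωB97M-V/def2-TZVP//B3LYP-D3(BJ)/def2-SVP in the gas phase. The same question can be put at the level of the geometry. At B3LYP-D3(BJ)/def2-SVP in the gas phase, electronic energy with zero-point energy in place of electronic energy moves the barrier, counted from the complex of the two partners, by 0.2 kcal/mol: the two values count as about the same.

What does enthalpy make of it? The step now has a barrier of 7.9 kcal/mol in enthalpy above the complex of the two partners at ωB97M-V/def2-TZVP//B3LYP-D3(BJ)/def2-SVP in the gas phase.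

And free energy? Taken for activation, it is the difference between the saddle point and the starting minimum, thermal terms included, and it is the quantity that enters the rate constant of a step. For this step, the computed value is a barrier of 9.4 kcal/mol in free energy (harmonic, 1 atm) above the complex of the two partners at ωB97M-V/def2-TZVP//B3LYP-D3(BJ)/def2-SVP in the gas phase. At B3LYP-D3(BJ)/def2-SVP in the gas phase, free energy (harmonic, 1 atm) in place of electronic energy moves the barrier, counted from the complex of the two partners, by 0.5 kcal/mol: the two values count as about the same.

Does the treatment of the low modes move that value? The step shows a barrier of 9.4 kcal/mol in free energy (low modes after Grimme, 1 atm) above the complex of the two partners at ωB97M-V/def2-TZVP//B3LYP-D3(BJ)/def2-SVP in the gas phase. At B3LYP-D3(BJ)/def2-SVP in the gas phase, free energy (low modes after Grimme, 1 atm) in place of electronic energy moves the barrier, counted from the complex of the two partners, by 0.5 kcal/mol: the two values count as about the same.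

What remains is the standard state. With the harmonic treatment, the step has a barrier of 9.4 kcal/mol in free energy (harmonic, 1 M) above the complex of the two partners at ωB97M-V/def2-TZVP//B3LYP-D3(BJ)/def2-SVP in the gas phase. With the low modes after Grimme, it has a barrier of 9.4 kcal/mol in free energy (low modes after Grimme, 1 M) above the complex of the two partners at ωB97M-V/def2-TZVP//B3LYP-D3(BJ)/def2-SVP in the gas phase.

Now the kind of energy goes back to the bare electronic one, and the question turns to the level. What does each method give on one and the same set of structures? Keeping the structures of the saddle point and of the minima on both sides as B3LYP-D3(BJ)/def2-SVP gave them, the barrier in electronic energy above the complex of the two partners in the gas phase is 9.1 kcal/mol at B3LYP-D3(BJ)/def2-SVP, 8.0 kcal/mol at B3LYP-D3(BJ)/6-31G(d), 10.1 kcal/mol at M06-2X/6-31G(d), 10.7 kcal/mol at ωB97X-D/def2-SVP and 8.9 kcal/mol at ωB97M-V/def2-TZVP. Two of these can be set against the level of the geometry. From B3LYP-D3(BJ)/def2-SVP to B3LYP-D3(BJ)/6-31G(d)//B3LYP-D3(BJ)/def2-SVP the barrier, counted from the complex of the two partners, falls by 1.1 kcal/mol; both barriers are in electronic energy in the gas phase. From B3LYP-D3(BJ)/def2-SVP to ωB97X-D/def2-SVP//B3LYP-D3(BJ)/def2-SVP the barrier, counted from the complex of the two partners, rises by 1.6 kcal/mol; both barriers are in electronic energy in the gas phase.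

Where does the step lead, once the ring stands? The path has a reaction energy of -81.2 kcal/mol in electronic energy between the minima at the two ends of the path at B3LYP-D3(BJ)/def2-SVP in the gas phase. It also has a reaction energy of -86.2 kcal/mol in electronic energy between the minima at the two ends of the path at ωB97M-V/def2-TZVP//B3LYP-D3(BJ)/def2-SVP in the gas phase.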